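What sits on and next to the reacting atoms in `O=[C:6]([CH:3]=[N+:1]=[N-:5])[CH2:4]Cc1ccc(C(F)(F)F)cc1>>[N:5]#[N:1].O=[C:6]=[CH:3][CH2:4]Cc1ccc(C(F)(F)F)cc1`? C6 carries the carbonyl oxygen and stands between two carbons. One is C3, which bears one hydrogen and the diazo group, C3 being joined to N1 and N1 to N5. The other is C4, a methylene carbon that bears two hydrogens and is joined to a second methylene, and that second methylene stands on a benzene ring with a trifluoromethyl group para to the chain. The left side is therefore a single diazo ketone, with a formal positive charge on N1 and a formal negative charge on N5.

As drawn, from left to right, this step is a Wolff rearrangement.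

What stands on the right of the arrow? There are two molecules. One is `[N:5]#[N:1]`, the dinitrogen molecule made of N1 and N5, and it carries no formal charge. The other is `O=C=CCCc1ccc(C(F)(F)F)cc1`, a ketene that holds all the carbons of the left side and the oxygen.

Which bonds are gone? Two bonds break. C3-N1 breaks, and the N1 and N5 pair leaves the carbon skeleton. C4-C6 breaks as well, and C6 loses its link to the methylene carbon.

Which bonds are new? One bond forms: C4-C3, as C4 passes from C6 to C3. C6-C3, drawn single on the left, rises to a double bond. N1-N5, drawn double on the left, is drawn triple on the right.

What surrounds the reacting carbons on the right? C6 has two neighbours, the oxygen and C3, with a double bond to each. C3 has three: C6, C4 and its hydrogen.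

By reaction energy is meant the difference between the separate, relaxed molecules of the two sides; both levels are run on one set of geometries, from B3LYP-D3(BJ)/def2-SVP; the comparison is of electronic energies in the gas phase. This step's reaction energy is -20.6 kcal/mol at B3LYP-D3(BJ)/def2-SVP and -26.5 kcal/mol at B3LYP-D3(BJ)/def2-TZVP: the reaction energy shifts by -5.9 kcal/mol. For this class (110 counted steps), the median shift is -5.9 kcal/mol and eight of ten fall between -6.4 kcal/mol and -5.3 kcal/mol; this step is among those counted and lies inside that span. On a further step of the class, take 5.9 kcal/mol off the value at B3LYP-D3(BJ)/def2-SVP, and the result estimates its reaction energy at B3LYP-D3(BJ)/def2-TZVP; the margin is 0.6 kcal/mol (how far the span above reaches from its median); the margin is on the shift between the two levels alone, not on how accurate either level is. Worked on this step, -20.6 kcal/mol less 5.9 kcal/mol makes -26.5 kcal/mol: the value at B3LYP-D3(BJ)/def2-TZVP, to the tenth.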